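Let me start you on the drawing, and we read it outward from the atoms that react: `CCC(=O)[C:4](=[O:5])[CH:8]=[C:2]=[O:9].[CH2:3]=[O:1]>>CCC(=O)[C:4]1=[CH:8][C:2](=[O:9])[O:1][CH2:3][O:5]1`. What sits on C4? Three neighbours: O5 by a double bond, C8 by a single bond, and a propanoyl group, whose own carbonyl carbon stands directly on C4 and carries an ethyl group. What about C8? It bears one hydrogen and stands between C4 and C2, tied to C4 by a single bond and to C2 by a double bond. And C2? That is the ketene carbon, with a double bond to C8 on one side and a double bond to O9 on the other, and it carries nothing else. You can now read `CCC(=O)[C:4](=[O:5])[CH:8]=[C:2]=[O:9]` as a chain: the propanoyl group, then the ketone carbon C4 with O5, then C8, then the ketene carbon C2 with O9. The partner, `[CH2:3]=[O:1]`, is formaldehyde: C3 carries two hydrogens and a double bond to O1, and neither atom bears any other group. What comes out? You get `CCC(=O)[C:4]1=[CH:8][C:2](=[O:9])[O:1][CH2:3][O:5]1`, and the propanoyl group stays on C4.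

As drawn, from left to right, this step is a [4+2] cycloaddition of an alpha-oxoketene with a carbonyl compound to a 1,3-dioxin-4-one.

Which bonds form, then? Two: O5-C3 and C2-O1. Read them off the atoms: the ketone oxygen O5 binds the formaldehyde carbon C3, and the ketene carbon C2 binds the formaldehyde oxygen O1. Does any bond break outright? None is drawn that way: every atom of both molecules stays in the product. What happens to the double bonds you started with? O5-C4 drops to a single bond, C8-C2 drops to a single bond, and C3-O1 drops to a single bond. C4-C8 rises to a double bond, with the propanoyl group on C4 and the one hydrogen on C8. Where does that leave the other atoms? C2 stands between C8 and O1 and bears O9 as a carbonyl oxygen. C3 stands between O1 and O5 with its two hydrogens. Count around the product: C4, C8, C2, O1, C3, O5, and back to C4, a ring of six atoms.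

How far a bond has come means the share that it has made of its change in Wiberg bond order between the path's two ends; energies are electronic, at B3LYP-D3(BJ)/def2-SVP, in the gas phase, counted from the complex of the two partners. This step's barrier is 4.0 kcal/mol and its reaction energy -27.6 kcal/mol. At the saddle point O5-C3 measures 2.16 Å (bond order 0.19) and C2-O1 measures 2.10 Å (bond order 0.20). The 179 steps of its class, computed alike, have a median of 23% for how far the two forming bonds have come at the saddle point, and eight of ten lie between 17% and 31%; here it is 19% on the mean: this step lies inside that span. These steps split at their median reaction energy, -23.6 kcal/mol: the more downhill half has its saddle points at a median of 21%, the other half at 26%: in this class the bonds have come less far at the saddle points of the more downhill steps; this step is of the more downhill half. Three classes, computed alike and ordered by their median reaction energies, each with that median and, behind it, the median of how far the bonds have come at its saddle points: a 1,5-electrocyclisation of a C-vinyl nitrile ylide, 73 steps: -42.9 kcal/mol, 25%; this step's class, 179 steps: -23.6 kcal/mol, 23%; a loss of carbon dioxide from a 1,3,4-oxadiazol-2(3H)-one to a nitrile imine, 98 steps: +38.4 kcal/mol, 69%. A next step of this step's class has 8 points to allow for around the class's median: eight of ten or more of its steps keep within that; less far the more downhill that next step is.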